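`[CH:7]#[N+:6][NH-:9].FC(F)(F)/[N:3]=[CH:5]/c1ccccc1`

The bonds of this step change inside a ring of five atoms, C7, N6, N9, C5 and N3, and the reaction as drawn is `[CH:7]#[N+:6][NH-:9].FC(F)(F)/[N:3]=[CH:5]/c1ccccc1>>FC(F)(F)[N:3]1[CH:7]=[N:6][NH:9][C@@H:5]1c1ccccc1`. The step drawn here, read from left to right, is a 1,3-dipolar cycloaddition of a nitrile imine to an imine. Partner A is `[CH:7]#[N+:6][NH-:9]`, which bears N6, C7 and N9, and partner B is `FC(F)(F)/[N:3]=[CH:5]/c1ccccc1`, which bears N3 and C5.

Which bonds have to change? The drawing shows two new bonds, C7-N3 and N9-C5, and these close the ring. N3-C5 drops to a single bond, and C7-N6, triple on the left, stands double on the right. Around the reacting atoms, N3 carries the trifluoromethyl group, C5 carries the phenyl ring and a hydrogen, and C7 and N9 carry one hydrogen each.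

How long are the two new bonds at the transition state? The optimised structure has 2.19 Å for C7-N3 and 2.22 Å for N9-C5 at the transition state. The finished ring has C7-N3 at 1.41 Å at the product end of the path and N9-C5 at 1.48 Å.

How far has each new bond come by then? By bond order is meant the Wiberg bond order in the IAO basis, by charge the IAO charge, at B3LYP-D3(BJ)/def2-SVP. C7-N3 stands at 26% of its change in bond order at the transition state, and N9-C5 stands at 29% of its change in bond order. At the transition state, N9-C5 and C7-N3 are about equally far along.

And the three bonds already present in the partners? The saddle point holds a bond order of 2.17 for C7-N6 at the transition state, a bond order of 1.52 for N3-C5 and a bond order of 1.40 for N6-N9.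

Where between the two ends of the path does the transition state lie? The two forming bonds have made 27% of their change in bond order on average, and the transition state is early. The path runs in one stage.

How high is the climb to this point? The level is PBE0-D3(BJ)/def2-TZVP//B3LYP-D3(BJ)/def2-SVP in the gas phase and the energies are given in electronic energy with zero-point energy, unless something else is named; a barrier is counted from the complex of the two partners. The calculation gives a barrier in electronic energy with zero-point energy above the complex of the two partners at PBE0-D3(BJ)/def2-TZVP//B3LYP-D3(BJ)/def2-SVP in the gas phase that comes to 10.1 kcal/mol.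

What does it cost to bend each partner into shape? The electronic distortion energy of partner A at B3LYP-D3(BJ)/def2-SVP in the gas phase, 15.1 kcal/mol, is larger than that of partner B, 4.5 kcal/mol. Then the interaction between the bent partners enters the account: the 15.1 kcal/mol of electronic energy to distort partner A, the 4.5 kcal/mol of electronic energy to distort partner B and the electronic interaction energy of -17.2 kcal/mol between them add up to the barrier of 2.4 kcal/mol in electronic energy above the separated molecules at B3LYP-D3(BJ)/def2-SVP in the gas phase.

Where does the step end? The path closes with a -46.7 kcal/mol reaction energy in electronic energy with zero-point energy between the minima at the two ends of the path at PBE0-D3(BJ)/def2-TZVP//B3LYP-D3(BJ)/def2-SVP in the gas phase.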